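`C[C:1]([CH3:10])=[C:9](C)[N-:3][N+:4]#[C:5]c1cccc(Cl)c1`

What is the barrier of the step below, given that one saddle point can be quoted as several different numbers?

In the reactant, N3 carries a negative charge and N4 a positive one, and N4 is triply bonded to C5. C5 bears a phenyl ring with chlorine in the meta position. N3 is bonded to C9, which bears a methyl group and is double-bonded to C1. C1 bears two methyl groups, and one of them, C10, holds the hydrogen H10. The reaction as drawn is `C[C:1]([CH3:10])=[C:9](C)[N-:3][N+:4]#[C:5]c1cccc(Cl)c1>>C[C:1](=[CH2:10])/[C:9](C)=[N:3]\[N:4]=[CH:5]\c1cccc(Cl)c1`. Comparing the two sides, H10-C5 forms and H10-C10 breaks. C10-C1 rises to a double bond, C9-N3 rises to a double bond, C1-C9 drops to a single bond, and N4-C5 drops to a double bond.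

The step drawn here, read from left to right, is a [1,6] shift of hydrogen from a methyl group, cis to the dipole on the far carbon of the vinyl group, to the nitrile carbon of an N-vinyl nitrile imine, giving an azine. This shift is one of two rival steps of this nitrile imine, and this calculation does not show it to beat the other, ring closure to a 4H-pyrazole.

Two things are open. How high does the saddle point stand above the reactant? What happens to that height as it is counted in other kinds of energy?

An energy needs a convention first. Unless something else is named, an energy here is an electronic energy at ωB97M-V/def2-TZVP on geometries from B3LYP-D3(BJ)/def2-SVP in the gas phase and a barrier is counted from the reactant at its lowest located minimum. On that footing the calculation gives a 22.9 kcal/mol barrier at ωB97M-V/def2-TZVP//B3LYP-D3(BJ)/def2-SVP in the gas phase, in electronic energy, above the reactant at its lowest located minimum. That value is the bare electronic energy, the start of the series.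

Next in the series comes a 20.3 kcal/mol barrier at ωB97M-V/def2-TZVP//B3LYP-D3(BJ)/def2-SVP in the gas phase, in electronic energy with zero-point energy, above the reactant at its lowest located minimum. Then comes a 19.3 kcal/mol barrier at ωB97M-V/def2-TZVP//B3LYP-D3(BJ)/def2-SVP in the gas phase, in enthalpy, above the reactant at its lowest located minimum.

The free energy of activation is the Gibbs energy of the saddle point minus that of the reactant, with the vibrational, rotational and translational terms included at a given temperature and standard state. Treated harmonically, this quantity comes to a 22.8 kcal/mol barrier at ωB97M-V/def2-TZVP//B3LYP-D3(BJ)/def2-SVP in the gas phase, in free energy (harmonic, 1 atm), above the reactant at its lowest located minimum. Put as a shift, going from electronic energy to free energy (harmonic, 1 atm) at B3LYP-D3(BJ)/def2-SVP in the gas phase moves the barrier, counted from the reactant at its lowest located minimum, by 0.1 kcal/mol: the two values count as about the same.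

The treatment of the low modes is another choice, and the version after Grimme leads to a 21.8 kcal/mol barrier at ωB97M-V/def2-TZVP//B3LYP-D3(BJ)/def2-SVP in the gas phase, in free energy (low modes after Grimme, 1 atm), above the reactant at its lowest located minimum. The standard state is the last choice here, and with the low modes treated in that way it leads to a 21.8 kcal/mol barrier at ωB97M-V/def2-TZVP//B3LYP-D3(BJ)/def2-SVP in the gas phase, in free energy (low modes after Grimme, 1 M), above the reactant at its lowest located minimum. For the harmonic treatment, the same choice leads to a 22.8 kcal/mol barrier at ωB97M-V/def2-TZVP//B3LYP-D3(BJ)/def2-SVP in the gas phase, in free energy (harmonic, 1 M), above the reactant at its lowest located minimum.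

Where does the step lead? The step has a reaction energy of -31.8 kcal/mol at ωB97M-V/def2-TZVP//B3LYP-D3(BJ)/def2-SVP in the gas phase, in electronic energy, between the minima at the two ends of the path. The same path shows a reaction energy of -25.7 kcal/mol at B3LYP-D3(BJ)/def2-SVP in the gas phase, in electronic energy, between the minima at the two ends of the path.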